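At the reactant end of the path stands `COC(OC)[N+:5]([BH-:1](C)C)=[CH2:3]`. B1 has four bonds: to two methyl groups, to H1 and to N5, and it bears a formal negative charge. N5 bears a formal positive charge and has three neighbours: B1, the methylene carbon C3, joined to it by a double bond, and a carbon that holds two methoxy groups and one hydrogen. Counted along the bonds, H1 is joined to C3 through B1 and N5, a chain of four atoms.

The step as drawn is `COC(OC)[N+:5]([BH-:1](C)C)=[CH2:3]>>COC(OC)[N:5]([B:1](C)C)[CH3:3]`. The step drawn here, read from left to right, is a hydride shift from boron to carbon in the Lewis adduct of a borane and an imine. The step starts from the Lewis adduct of the borane and the imine, and the B-N bond stays; this calculation treats that adduct alone, in the gas phase.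

One bond forms and one breaks: H1-C3 forms and B1-H1 breaks. C3-N5 drops to a single bond, so C3 ends as a methyl group on N5. On the left, C3 has two hydrogens; on the right it has three. On the right, B1 has three bonds, to two methyl groups and to N5, and neither B1 nor N5 bears a formal charge. The carbon with its two methoxy groups is drawn alike on both sides. Left open by the drawing are the height of the barrier, the place of the transition state on the path, and how far the bond changes have come there.

Two conventions apply to the numbers along the path. Barriers are counted from the minimum at the reactant end of the path; unless something else is named they are given in electronic energy, in the gas phase, at B3LYP-D3(BJ)/def2-SVP. The bond orders are of Wiberg's kind, in the IAO basis and the charges are IAO charges.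

The bonds to look at are B1-H1 and H1-C3: at 4% of the stretch of the path in which the bonds change the electronic energy at B3LYP-D3(BJ)/def2-SVP in the gas phase is 20.2 kcal/mol above the minimum at the reactant end of the path, with H1-C3 at 2.10 Å (bond order 0.05), B1-H1 at 1.24 Å (0.86).

Where does the transition state lie, on the way of H1 from B1 to C3? The transition state lies at 17% of the stretch of the path in which the bonds change.

How high is the barrier to that transition state? The calculation gives a barrier of 20.9 kcal/mol in electronic energy above the minimum at the reactant end of the path at B3LYP-D3(BJ)/def2-SVP in the gas phase. Beside it stands a barrier of 21.3 kcal/mol in electronic energy above the minimum at the reactant end of the path at ωB97M-V/def2-TZVP//B3LYP-D3(BJ)/def2-SVP in the gas phase.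

How far have the bond changes come at the transition state? Judged by how far the bond changes have come at the transition state, 12% on average (under 40% early, over 60% late), the transition state is early; the per cent of the stretch says where it lies on the way, which is another measure. Along the path the bonds change in one stage.

Then come H1-C3 and B1-H1 once more: at 98% of the stretch of the path in which the bonds change the electronic energy at B3LYP-D3(BJ)/def2-SVP in the gas phase is 16.8 kcal/mol below the minimum at the reactant end of the path, with H1-C3 at 1.12 Å (bond order 0.89), B1-H1 at 2.00 Å (0.04).

At 98% of that stretch the path is not yet at its end: the energy there lies 25.8 kcal/mol above the minimum at the product end of the path. The step as drawn has a reaction energy of -42.6 kcal/mol in electronic energy between the minima at the two ends of the path at B3LYP-D3(BJ)/def2-SVP in the gas phase.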